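Student: Which bonds change when `CC(C)(C)[C@@](C)(N)C=O` splits into `CC(C)=C(C)N` and `CC=O`, and what does the saddle point look like?

Look at the drawn structures, `C[C:3](C)([CH3:6])[C@@:4](C)(N)[CH:1]=O>>C[C:3](C)=[C:4](C)N.O=[CH:1][CH3:6]`. C4 carries a methyl group, an amino group, the aldehyde carbon C1 and the quaternary carbon C3. C3 carries three methyl groups, and C6 is one of them. C1 bears a hydrogen and the carbonyl oxygen. In the products C6 sits on C1, so C6-C1 forms. C3-C6 breaks and C4-C1 breaks. C4-C3 rises to a double bond, with the amino group on one of its carbons. The four reacting atoms C6, C3, C4 and C1 form a ring of four atoms at the transition state.

What would one expect from the structures alone? The forecaster reasoned that a four-centre shift made up of carbon-carbon bonds alone should be costly. It reasoned that the methyl group would bring its bonding pair toward C1, while the electrons of C4-C1 would flow back to build the double bond. The forecaster thought that the amino group would help by giving an enamine as product, yet it expected a high barrier all the same. The forecaster pictured the methyl group as almost bridging, with C3-C6 expected to be much stretched and C4-C1 expected to be much broken as well. It judged that the methyl departure should be the more advanced of the two cleavages.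

The RGD1 data set reports no path followed from this saddle point at a DFT level; it assigned the saddle point to this reaction with a trained classifier. The saddle point and the energies are the set's: electronic energies at B3LYP-D3/TZVP in the gas phase, each side as the set optimised it, each molecule on its own. Ours, at B3LYP-D3(BJ)/def2-SVP on the set's geometries, are the bond orders (Wiberg, IAO basis) and the IAO charges.

How long are the three bonds in the optimised saddle point? It has 1.92 Å for C6-C1 and 1.62 Å for C4-C1 and 2.34 Å for C3-C6 at the transition state. On the methyl bond to C3: the forecast of 2.20 Å for C3-C6 was 0.14 Å too short, which counts as a hit. The forecast of 2.00 Å for C4-C1 was 0.38 Å too long.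

How far has each bond come? By bond order, C3-C6 has made 71% of its change in bond order, and C4-C1 has made 17% of its change in bond order. For the new bond, C6-C1 has made 54% of its change in bond order. Now the two cleavages side by side. The blind forecast that C3-C6 would be further along than C4-C1 at the transition state holds: at the transition state, C4-C1 is less advanced than C3-C6. As for where the saddle point stands between the two sides, the transition state is central.

Now the energies. The calculation finds a barrier above the reactant that comes to 73.6 kcal/mol. The blind forecast of 55.0 kcal/mol for the barrier was 18.6 kcal/mol too low. Comparing the two sides gives a reaction energy of 12.4 kcal/mol. For the way back there is a 61.2 kcal/mol reverse barrier above the separate products.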